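Two bonds have to be made in `CC[C:7]#[N+:6][N-:3]C.CC[C:5]#[CH:4]>>CC[c:7]1[n:6][n:3](C)[c:5](CC)[cH:4]1`: C7-C4 and N3-C5. That drawing is the ethyl member, and all five members share these two new bonds. As drawn, nothing is cut apart: C7-N6 and C4-C5 stand as triple bonds in the reactants and as bonds of a ring in the product.

One reactant is common to the whole series, `CC[C:7]#[N+:6][N-:3]C`. Its C7 carries an ethyl group and its N3 a methyl group, and the formal charges sit on the neighbouring nitrogens, plus on N6 and minus on N3. The other reactant of this member, `CC[C:5]#[CH:4]`, has hydrogen on C4 and its ethyl group on C5. In the product, `CC[c:7]1[cH:4][c:5](CC)[n:3](C)[n:6]1`, the atoms C7, N6, N3, C5 and C4 make up a ring of five atoms. The labels run the same way through all five members: C7 meets C4, and N3 meets C5.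

What differs is the group on C5, and that position is no remote one. C5 is itself a reacting atom, the carbon that takes the new bond to N3, while its neighbour C4 carries hydrogen in every member. The partners fall into three groups by the atom that stands on C5. In the ethyl partner `[CH:4]#[C:5]CC`, the hydroxymethyl partner `[CH:4]#[C:5]CO` and the cyclopropyl partner `[CH:4]#[C:5]C1CC1`, that atom is a saturated carbon. The hydroxymethyl group has an oxygen one carbon away from C5, and the cyclopropyl group holds its attached carbon in a ring of three atoms. In the 2-thienyl partner `[CH:4]#[C:5]c1cccs1`, C5 bears a carbon of a ring of five atoms, and that carbon stands next to the sulfur of the ring. In the ethoxy partner `[CH:4]#[C:5]OCC`, oxygen stands directly on C5.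

Three questions are open. How high is the barrier in each member? Which other quantity changes from member to member along with it? And what does the group on C5 do to the two new bonds at the transition state?

In what follows, energies are given in electronic energy at ωB97M-V/def2-TZVP//B3LYP-D3(BJ)/def2-SVP in the gas phase and a barrier is counted from the separated molecules, unless something else is named. Five barriers have to be placed. In rising order of the barrier in electronic energy above the separated molecules at ωB97M-V/def2-TZVP//B3LYP-D3(BJ)/def2-SVP in the gas phase: the hydroxymethyl member, 2.5 kcal/mol; the 2-thienyl member, 5.7 kcal/mol; the ethoxy member, 7.1 kcal/mol, and the cyclopropyl member, 7.6 kcal/mol, and the ethyl member, 7.7 kcal/mol, about the same. Across the series the calculation gives a range of 5.2 kcal/mol between the lowest and the highest value of the barrier in electronic energy above the separated molecules at ωB97M-V/def2-TZVP//B3LYP-D3(BJ)/def2-SVP in the gas phase in the series.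

Now the reaction energies. In rising order of the reaction energy in electronic energy between the separate, relaxed molecules of the two sides at ωB97M-V/def2-TZVP//B3LYP-D3(BJ)/def2-SVP in the gas phase: the ethoxy member, -120.6 kcal/mol; the hydroxymethyl member, -115.4 kcal/mol; the cyclopropyl member, -113.2 kcal/mol, and the 2-thienyl member, -113.0 kcal/mol, and the ethyl member, -112.7 kcal/mol, about the same. Does the reaction energy go along with the barrier here? Among the five members, in three of the five pairs that differ in both, the lower barrier in electronic energy above the separated molecules at ωB97M-V/def2-TZVP//B3LYP-D3(BJ)/def2-SVP in the gas phase goes with the lower reaction energy between the separate, relaxed molecules of the two sides, in the other two with the higher: the two do not go one way together; in two further pairs the barrier differs though the reaction energy does not.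

Next comes the transition state itself. For its bonds, by bond order is meant the Wiberg bond order in the IAO basis, at B3LYP-D3(BJ)/def2-SVP. The transition state is early in all five members. How evenly do the two new bonds change in each member? In rising order of the synchronicity at the transition state: the hydroxymethyl member, 0.79; the 2-thienyl member, 0.85, and the ethyl member, 0.88, and the cyclopropyl member, 0.90, about the same; the ethoxy member, 0.97.

Two groups on C5 hold oxygen, one with that atom a carbon away and one with it directly attached, and these deserve a closer look. Taking the group with the oxygen a carbon away, C7-C4 has covered 19% of the way to its product bond order at the transition state of the hydroxymethyl member, and N3-C5 has covered 12% of the way to its product bond order. With the oxygen on C5 itself, C7-C4 has covered 14% of the way to its product bond order at the transition state of the ethoxy member, and N3-C5 has covered 15% of the way to its product bond order. In the calculation's terms, at the transition state of the ethoxy member, N3-C5 and C7-C4 are about equally far along.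

Among the groups that join C5 through carbon, the cyclopropyl group comes next: C7-C4 has covered 17% of the way to its product bond order at the transition state of the cyclopropyl member, and N3-C5 has covered 14% of the way to its product bond order. The optimised structure gives the same kind of statement here, as at the transition state of the cyclopropyl member, C7-C4 and N3-C5 are about equally far along. For the two remaining members, on average the two forming bonds stand at 15% of their change in bond order at the transition state of the ethyl member, and on average the two forming bonds stand at 14% of their change in bond order at the transition state of the 2-thienyl member.

One quantity remains, the gap between C7 and C4 at the transition state. In rising order of the length of C7-C4 at the transition state: the hydroxymethyl member, 2.23 Å; the 2-thienyl member, 2.33 Å, and the ethyl member, 2.33 Å, and the cyclopropyl member, 2.34 Å, about the same; the ethoxy member, 2.49 Å. Does the C7-C4 distance go along with the barrier? Among the five members, in every pair that differs in both, the lower barrier in electronic energy above the separated molecules at ωB97M-V/def2-TZVP//B3LYP-D3(BJ)/def2-SVP in the gas phase goes with the shorter C7-C4 distance at the transition state; in two further pairs the barrier differs though that distance does not.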